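`O=[C:2]1[CH2:3][C@@:7](c2cccc(Cl)c2)(C(F)(F)F)[O:4]1`

C3-C2 and C7-O4 are the two bonds to break in `O=[C:2]1[CH2:3][C@@:7](c2cccc(Cl)c2)(C(F)(F)F)[O:4]1>>O=[C:2]=[O:4].FC(F)(F)[C:7](c1cccc(Cl)c1)=[CH2:3]`, and nothing else in the labelled skeleton comes apart.

The step drawn here, read from left to right, is a loss of carbon dioxide from a beta-lactone ([2+2] cycloreversion to an alkene).

The left side is one neutral molecule, and it holds a four-membered ring with one oxygen among its ring atoms. C2 is the carbonyl carbon: it is bonded to C3 and to O4, and it carries an exocyclic oxygen with no label. C3 is a methylene carbon with two hydrogens, bonded to C2 and C7. C7 is bonded to C3 and O4, and it carries a trifluoromethyl group and a chlorophenyl ring, with the chlorine meta to the ring carbon attached to C7. Those four different neighbours make C7 a stereocentre, drawn as one configuration. The right side is two separate neutral molecules, and the four ring atoms split two and two. C2 and O4 end up in `O=[C:2]=[O:4]`, where C2 is double-bonded to O4 and to the unlabelled oxygen. C3 and C7 end up in `[CH2:3]=[C:7](c1cccc(Cl)c1)C(F)(F)F`, with C3 as the methylene end of the alkene and C7 as its substituted end. C3-C2 breaks, and C7-O4 breaks. O4-C2, a single bond in the ring, rises to a double bond. C3-C7, also a single bond in the ring, rises to a double bond. No new connection between atoms appears: each bonded pair on the right is also bonded on the left, and what is new there is the double bond. On the right C7 has three neighbours and is no stereocentre.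

Each reaction energy is taken between the separate, relaxed molecules of the two sides; the comparison is of electronic energies in the gas phase; one set of geometries, optimised at B3LYP-D3(BJ)/def2-SVP, serves both levels.

From B3LYP/def2-SVP to B3LYP-D3(BJ)/def2-SVP this step's reaction energy goes from -14.5 kcal/mol to -10.3 kcal/mol: the reaction energy shifts by +4.2 kcal/mol.

Over 172 counted steps of this class, shifts run from +3.4 kcal/mol to +4.8 kcal/mol in eight cases of ten, with a median of +4.2 kcal/mol; this step is among those counted and lies inside that span.

For a further step of this class, the estimate of the reaction energy at B3LYP-D3(BJ)/def2-SVP is the value at B3LYP/def2-SVP plus 4.2 kcal/mol, usually to within 0.8 kcal/mol, that span's farthest reach from its median; it is the shift's spread that the margin measures: how near either level comes to the true value is another matter.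

Worked on this step, -14.5 kcal/mol plus 4.2 kcal/mol makes -10.3 kcal/mol: the value at B3LYP-D3(BJ)/def2-SVP, to the tenth.

How often such an estimate holds was counted on some computed cases of the class; for further cases it may hold less often.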